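`[CH:2]#[N+:1][CH2-:8].COc1ccc(C[C:9]#[CH:5])cc1`

Two bonds to make, C2-C5 and C8-C9, and none to break outright, in `[CH:2]#[N+:1][CH2-:8].COc1ccc(C[C:9]#[CH:5])cc1>>COc1ccc(C[C:9]2=[CH:5][CH:2]=[N:1][CH2:8]2)cc1`.

As drawn, from left to right, this step is a 1,3-dipolar cycloaddition of a nitrile ylide to an alkyne.

The ylide is a chain of three heavy atoms with N1 in the middle. Its two ends are the reacting carbons: C2 carries one hydrogen, and C8 is a methylene end carrying two. As drawn, N1 bears the formal plus charge and C8 the formal minus charge. The other molecule is a terminal alkyne. C5 is its end carbon, with one hydrogen, and C9 is the inner alkyne carbon, which carries a methylene linker to a benzene ring with a methoxy group in the para position. The product side holds one neutral molecule: a five-membered ring containing one nitrogen, with the para-methoxybenzyl group as its substituent. The new bond C2-C5 joins the two carbons that carry one hydrogen each, and C8-C9 joins the methylene end to the substituted alkyne carbon. C5-C9, a triple bond on the left, is drawn double in the ring. The ylide's carbon-nitrogen triple bond is also drawn double on the right, and the product carries neither formal charge.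

Geometries, harmonic frequencies and energies are all computed at B3LYP-D3(BJ)/def2-SVP in the gas phase; both reaction energies are taken between the separate, relaxed molecules of the two sides, the reactant side's energy being taken off the product side's; the class is one in which two molecules become one; 298.15 K, every species an ideal gas at 1 atm. In electronic energy the reaction energy is -93.7 kcal/mol, in free energy -74.7 kcal/mol: this step's correction comes to +19.0 kcal/mol. +14.1 kcal/mol is the entropy term by itself: two freely moving molecules have become one, which trades translation and rotation for vibration; zero-point energy and thermal enthalpy make up the other +4.9 kcal/mol of the correction. Across all classes, over 22,021 computed steps in which two molecules become one (none larger than 28 non-hydrogen atoms), the middle one of the corrections is +18.1 kcal/mol; four in five stay between +16.1 kcal/mol and +19.7 kcal/mol; for a step whose class is not counted, that gives: electronic reaction energy plus 18.1 kcal/mol, margin 2.0 kcal/mol. The margin is too narrow for some kinds of joining, though, whose correction is only about 15 kcal/mol. Set apart as this class, 296 counted steps show a median correction of +19.5 kcal/mol, with +18.7 kcal/mol to +20.5 kcal/mol for four in five; this step lies inside that range. The reaction energy in free energy of a further step of this class is estimated by its electronic reaction energy plus 19.5 kcal/mol, the margin being 1.0 kcal/mol, as far as that range reaches from the median; neither margin says how accurate a reaction energy is at this level: each measures the spread of the correction. For this step the coarser estimate is -75.6 kcal/mol, the computed value -74.7 kcal/mol: 0.9 kcal/mol away, inside the coarser rule's margin of 2.0 kcal/mol. The class's rule yields -93.7 kcal/mol plus 19.5 kcal/mol, that is -74.2 kcal/mol, and leaves 0.5 kcal/mol to the computed -74.7 kcal/mol: inside the class's margin of 1.0 kcal/mol; the nearer estimate is the class's.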